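Start with what you can read straight off the drawing: the groups on the reacting atoms. Your left partner is `[CH:8]#[N+:4][CH2-:1]`. You see that C8 carries one hydrogen and a triple bond to N4, and that N4 bears the positive formal charge. On the other side of N4 stands C1, a methylene end with the negative formal charge. Your right partner is `FC(F)(F)[C:9]1=[CH:6]CCCC1`. Here C9 carries the trifluoromethyl group and a double bond to C6, and C6 carries one hydrogen. That double bond lies in a six-membered carbon ring.

Now set the product beside them: `FC(F)(F)[C@@:9]12CCCC[C@@H:6]1[CH:8]=[N:4][CH2:1]2`. Compare the two sides and you find that C8-C6 forms and that C1-C9 forms. Two new bonds, then, and C6-C9 drops to a single bond. In the product, C9 holds the trifluoromethyl group and is bonded to C1, while C6 holds its hydrogen and is bonded to C8. You also see N4 doubly bonded to C8 and singly bonded to C1, with both formal charges gone. The new ring has five atoms, one of them nitrogen, and it shares a bond with the six-membered ring.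

As drawn, from left to right, this step is a 1,3-dipolar cycloaddition of a nitrile ylide to an alkene.

You need two conventions for the path. By bond order is meant the Wiberg bond order in the IAO basis, by charge the IAO charge. Unless something else is named, an energy here is an electronic energy at B3LYP-D3(BJ)/def2-SVP in the gas phase and a barrier is counted from the complex of the two partners. The drawing leaves open where the transition state lies, how high the barrier is and how far the bond changes have come there. The path has a single stage.

Where does the transition state lie? The transition state comes at 34% of the stretch of the path in which the bonds change. Turn to C8-C6 and C1-C9, and you find that at 34% of the stretch of the path in which the bonds change, the electronic energy at B3LYP-D3(BJ)/def2-SVP in the gas phase is 12.2 kcal/mol above the complex of the two partners, with C8-C6 at 2.33 Å (bond order 0.28), C1-C9 at 2.50 Å (0.22).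

How high is the barrier? The climb comes out as a 12.2 kcal/mol barrier at B3LYP-D3(BJ)/def2-SVP in the gas phase, in electronic energy, above the complex of the two partners, and beside it stands a 13.4 kcal/mol barrier at ωB97M-V/def2-TZVP//B3LYP-D3(BJ)/def2-SVP in the gas phase, in electronic energy, above the complex of the two partners.

How far have the bond changes come at the transition state? Judged by how far the bond changes have come at the transition state, 26% on average (under 40% early, over 60% late), the transition state is early; the per cent of the stretch says where it lies on the way, which is another measure.

Keep your eye on C8-C6 and C1-C9 as you go on along the path: at 96% of the stretch of the path in which the bonds change, the electronic energy at B3LYP-D3(BJ)/def2-SVP in the gas phase is 42.0 kcal/mol below the complex of the two partners, with C8-C6 at 1.62 Å (bond order 0.95), C1-C9 at 1.81 Å (0.87). At 96% of that stretch the path is not yet at its end: the energy there lies 18.5 kcal/mol above the minimum at the product end of the path. The calculation finds a reaction energy of -60.5 kcal/mol at B3LYP-D3(BJ)/def2-SVP in the gas phase, in electronic energy, between the minima at the two ends of the path. For steps of this kind the more reliable ωB97M-V/def2-TZVP puts the reaction energy about 8 kcal/mol lower than B3LYP-D3(BJ)/def2-SVP does, which would make it about -68 kcal/mol for this step.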